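`CN(C)C(=O)[CH:5]=[N+:6]=[N-:8].CC[C:2]#[CH:3]`

The bonds we have to make are C5-C2 and N8-C3, and the reaction as drawn puts them on the board: `CN(C)C(=O)[CH:5]=[N+:6]=[N-:8].CC[C:2]#[CH:3]>>CC[C:2]1=[CH:3][N:8]=[N:6][C@@H:5]1C(=O)N(C)C`. Nothing in the drawing breaks outright. On the left, C5 carries the dimethylamide group and a hydrogen, and it is joined to N6, with N8 as the end of the diazo unit. On the alkyne, C3 carries a hydrogen and C2 carries the ethyl group. C5-N6 drops to a single bond. C2-C3 is a triple bond on the left and a double bond on the right. On the right we read a ring of five atoms: C5, C2, C3, N8 and N6.

As drawn, from left to right, this step is a 1,3-dipolar cycloaddition of a diazo compound to an alkyne.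

The saddle point has the reacting atoms in a ring of five atoms, and the amide carbonyl group is s-trans to the C5-N6 bond. This saddle point and the minima on both sides are optimised at B3LYP-D3(BJ)/def2-SVP, and every other level here is a single point on those geometries. How high is the barrier at each of those other levels? What does each change of level do to it, and what becomes of the reaction energy?

The level is B3LYP-D3(BJ)/def2-SVP in the gas phase, the energies are given in electronic energy and a barrier is counted from the separated molecules, unless something else is named. We begin with the level that keeps the same basis set: in electronic energy in the gas phase, the change from B3LYP-D3(BJ)/def2-SVP to B3LYP/def2-SVP//B3LYP-D3(BJ)/def2-SVP raises the barrier, counted from the separated molecules, by 8.4 kcal/mol. Now we keep the name of the dispersion-corrected level and change the basis set: in electronic energy in the gas phase, the change from B3LYP-D3(BJ)/def2-SVP to B3LYP-D3(BJ)/6-31G(d)//B3LYP-D3(BJ)/def2-SVP lowers the barrier, counted from the separated molecules, by 2.2 kcal/mol. Last comes the level with another functional and another basis set: in electronic energy in the gas phase, the change from B3LYP-D3(BJ)/def2-SVP to PBE0-D3(BJ)/def2-TZVP//B3LYP-D3(BJ)/def2-SVP raises the barrier, counted from the separated molecules, by 2.2 kcal/mol.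

With the shifts on the board, we write the barriers beside them, for this one saddle point: the barrier in electronic energy above the separated molecules in the gas phase, always with the saddle point and the minima on both sides as optimised at B3LYP-D3(BJ)/def2-SVP, comes to 16.2 kcal/mol at B3LYP-D3(BJ)/def2-SVP, 24.6 kcal/mol at B3LYP/def2-SVP, 14.0 kcal/mol at B3LYP-D3(BJ)/6-31G(d) and 18.4 kcal/mol at PBE0-D3(BJ)/def2-TZVP.

Now the reaction energies, in the same order of levels. The geometry's own level gives a reaction energy of -50.6 kcal/mol between the separate, relaxed molecules of the two sides, in electronic energy at B3LYP-D3(BJ)/def2-SVP in the gas phase. Next on the board we write a reaction energy of -43.4 kcal/mol between the separate, relaxed molecules of the two sides, in electronic energy at B3LYP/def2-SVP//B3LYP-D3(BJ)/def2-SVP in the gas phase. Beside it stands a reaction energy of -54.2 kcal/mol between the separate, relaxed molecules of the two sides, in electronic energy at B3LYP-D3(BJ)/6-31G(d)//B3LYP-D3(BJ)/def2-SVP in the gas phase. The last entry is a reaction energy of -53.9 kcal/mol between the separate, relaxed molecules of the two sides, in electronic energy at PBE0-D3(BJ)/def2-TZVP//B3LYP-D3(BJ)/def2-SVP in the gas phase.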